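Notes to self on one change. The azide `C=C[N:7]=[N+:8]=[N-:2]` is common to both reactions: the vinyl group sits on N7, N8 stands in the middle, and N2 is the terminal nitrogen. The alkyne partner is what varies. The (methoxycarbonyl)methyl member uses `COC(=O)CC[C:9]#[CH:5]` and the isopropoxy member uses `CC(C)OC[C:9]#[CH:5]`. In both, C5 is the terminal alkyne carbon with its hydrogen, and C9 carries a methylene group. So the atoms that gain bonds and their direct neighbours read alike, and the change sits out beyond that methylene. Counting out from C9, the ether oxygen of the isopropoxy member is the second atom, and the carbonyl carbon of the (methoxycarbonyl)methyl member is the third. Drawn for the first member, the reaction is `C=C[N:7]=[N+:8]=[N-:2].COC(=O)CC[C:9]#[CH:5]>>C=C[n:7]1[n:8][n:2][cH:5][c:9]1CCC(=O)OC`. Two bonds form in each member, N7-C9 and N2-C5.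

From the structures alone the forecaster reasoned that the chain on C9 was the only variable. The forecaster expected the vinyl group on N7 to meet a methylene in either member. It reasoned that the ether oxygen would draw a little electron density from the alkyne and lower its frontier orbitals slightly. The forecaster thought that this should help the interaction with the azide and shave the barrier a bit. It expected the ester carbonyl to act more weakly at C9 from its remoter seat. The forecaster concluded that the two barriers would be about the same, with the gap in favour of the isopropoxy member.

Here the level is ωB97M-V/def2-TZVP//B3LYP-D3(BJ)/def2-SVP in the gas phase, energies are told in electronic energy and a barrier is measured from the separated molecules, save where something else is named. On the pair of barriers, the blind forecast that the two barriers would come out about the same does not hold: the barrier in electronic energy above the separated molecules at ωB97M-V/def2-TZVP//B3LYP-D3(BJ)/def2-SVP in the gas phase for the (methoxycarbonyl)methyl member, 19.7 kcal/mol, is higher than that for the isopropoxy member, 18.0 kcal/mol. The blind forecast of 0.5 kcal/mol for the gap between the two barriers in electronic energy above the separated molecules at ωB97M-V/def2-TZVP//B3LYP-D3(BJ)/def2-SVP in the gas phase came out 1.2 kcal/mol too small. Going from one member to the other, the barrier in electronic energy above the separated molecules at ωB97M-V/def2-TZVP//B3LYP-D3(BJ)/def2-SVP in the gas phase of the isopropoxy member lies 1.7 kcal/mol below that of the (methoxycarbonyl)methyl member.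

Now the two transition states. By bond order is meant the Wiberg bond order in the IAO basis, at B3LYP-D3(BJ)/def2-SVP. The varied chain hangs on C9. The bond to ask about is N7-C9, then N2-C5 at the terminal carbon. The two members are about the same in the mean share of their change in bond order that the two forming bonds have made, the share of its change in bond order that N7-C9 has made, the share of its change in bond order that N2-C5 has made and the synchronicity, all at the transition state. Along the path, the transition state is early in both members. Within one member's pair of bonds, N2-C5 and N7-C9 are about equally far along at the transition state of the isopropoxy member.

Then the far end of the step. The products are `C=C[n:7]1[n:8][n:2][cH:5][c:9]1CCC(=O)OC` and `C=C[n:7]1[n:8][n:2][cH:5][c:9]1COC(C)C`, each with the vinyl group on N7, the chain on C9, and C5 still holding its hydrogen. For these two ends of the path, the reaction energy in electronic energy between the separate, relaxed molecules of the two sides at ωB97M-V/def2-TZVP//B3LYP-D3(BJ)/def2-SVP in the gas phase for the isopropoxy member, -74.0 kcal/mol, is lower than that for the (methoxycarbonyl)methyl member, -72.0 kcal/mol.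

One more line on the barriers, from the level of the geometries: the barrier in electronic energy above the separated molecules at B3LYP-D3(BJ)/def2-SVP in the gas phase for the (methoxycarbonyl)methyl member, 12.6 kcal/mol, is higher than that for the isopropoxy member, 10.4 kcal/mol.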